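In `F[C:2]([CH2:4][C@@H:9](c1ccccc1)[CH:1]=[CH2:5])=[CH2:6]>>F[C:2](=[CH2:4])[CH2:6][CH2:5]/[CH:1]=[CH:9]\c1ccccc1`, one bond has to be made, C5-C6, and one has to be broken, C9-C4. The fluorine stays on C2 and the phenyl group stays on C9. In the drawn structures, C2-C6 drops to a single bond and C4-C2 rises to a double bond; likewise C5-C1 drops to a single bond and C1-C9 rises to a double bond. Read along the chain, C6, C2, C4, C9, C1 and C5 are the atoms involved, with C6 and C5 as the two methylene ends that meet.

As drawn, from left to right, this step is a Cope rearrangement.

The saddle point of this step and the minima on both sides of it were optimised at B3LYP-D3(BJ)/def2-SVP. At the saddle point the reacting atoms form a ring of six atoms, arranged as a chair. Every other level discussed here is a single point on those structures.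

Two matters stay open. How far does the barrier of this one saddle point differ from level to level? And what of the energy between the two ends of the step, where one carbon-carbon bond has been traded for another and the phenyl group ends up on a double bond?

For the energies, unless something else is named, barriers are counted from the reactant at its lowest located minimum and given in electronic energy, in the gas phase, at B3LYP-D3(BJ)/def2-SVP. Two single-point levels come next, M06-2X/6-31G(d) and then PBE0-D3(BJ)/def2-TZVP. In electronic energy in the gas phase, the change from B3LYP-D3(BJ)/def2-SVP to M06-2X/6-31G(d)//B3LYP-D3(BJ)/def2-SVP raises the barrier, counted from the reactant at its lowest located minimum, by 5.0 kcal/mol. For the second of these, in electronic energy in the gas phase, the change from B3LYP-D3(BJ)/def2-SVP to PBE0-D3(BJ)/def2-TZVP//B3LYP-D3(BJ)/def2-SVP raises the barrier, counted from the reactant at its lowest located minimum, by 1.5 kcal/mol. As for the heights themselves, keeping the structures of the saddle point and of the minima on both sides as B3LYP-D3(BJ)/def2-SVP gave them, the barrier in electronic energy above the reactant at its lowest located minimum in the gas phase is 34.6 kcal/mol at B3LYP-D3(BJ)/def2-SVP, 39.6 kcal/mol at M06-2X/6-31G(d) and 36.1 kcal/mol at PBE0-D3(BJ)/def2-TZVP.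

The two ends of the step remain. Between them, the calculation arrives at a reaction energy that comes to -3.4 kcal/mol between the reactant and the product, each at its lowest located minimum, in electronic energy at B3LYP-D3(BJ)/def2-SVP in the gas phase. The next level in the same order yields a reaction energy that comes to -2.5 kcal/mol between the reactant and the product, each at its lowest located minimum, in electronic energy at M06-2X/6-31G(d)//B3LYP-D3(BJ)/def2-SVP in the gas phase. The last one has a reaction energy that comes to -2.7 kcal/mol between the reactant and the product, each at its lowest located minimum, in electronic energy at PBE0-D3(BJ)/def2-TZVP//B3LYP-D3(BJ)/def2-SVP in the gas phase.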